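Notes on one step, for later. The forecaster could see the two structures, the list of bonds that change, the level, the medium and what was asked, and the numbers of the calculation stayed hidden from it. Partner A is `[H][H]`, which bears Ha and Hb, and partner B is `[H]/[N:2]=[CH:7]/[C:1](C)=[C:9]=C`, which bears C1, N2, C7 and C9. In partner B the chain runs N2, C7, C1, C9: N2 is double-bonded to C7, C1 carries a methyl group and is double-bonded to C9, and C9 is double-bonded in turn to a terminal methylene carbon. The two hydrogens of partner A end up at the two ends of that chain, Ha on N2 and Hb on C9. So C9-Hb and N2-Ha form, and Ha-Hb breaks. As drawn, N2-C7 drops to a single bond, C1-C7 rises to a double bond and C1-C9 drops to a single bond. The reacting atoms make a ring of six atoms at the transition state: N2, C7, C1, C9, Hb and Ha.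

The forecaster pictured a single cyclic transition state for this transfer. It reasoned that breaking Ha-Hb would be the hard part, because that bond should be strong and nonpolar. It expected the polar imine end to help, and it thought the cumulated carbon C9 would accept a hydrogen easily. The forecaster concluded that the barrier would sit under that of a plain hydrocarbon diene. For the lengths, the forecaster reasoned that the electronegative nitrogen would pull its end of the pair first. It expected N2-Ha to be the shorter and the more formed of the two new bonds, and it expected C9-Hb to be the longer. Last, the forecaster judged that the partial bonds would be developed to a middling degree in a strongly exothermic step, and it concluded that the transition state would be central.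

Now the calculation. The path runs in one stage, through a saddle point with a single imaginary frequency of 1097i cm-1. Looking at that mode, of the stretching of the three forming and breaking bonds in the imaginary mode, C9-Hb makes up 49%, and of the stretching of the three forming and breaking bonds in the imaginary mode, N2-Ha makes up 36%. Of the stretching of the three forming and breaking bonds in the imaginary mode, Ha-Hb makes up 15%.

Next, how high the step climbs. The level is ωB97M-V/def2-TZVP//B3LYP-D3(BJ)/def2-SVP in the gas phase and the energies are given in electronic energy, unless something else is named; a barrier is counted from the separated molecules. On the geometries optimised at B3LYP-D3(BJ)/def2-SVP, the saddle point's and those of the minima on both sides, the barrier in electronic energy above the separated molecules in the gas phase comes to 25.1 kcal/mol at B3LYP-D3(BJ)/def2-SVP, 32.8 kcal/mol at M06-2X/def2-TZVP and 31.9 kcal/mol at ωB97M-V/def2-TZVP. The blind forecast of 38.0 kcal/mol for the barrier in electronic energy above the separated molecules at ωB97M-V/def2-TZVP//B3LYP-D3(BJ)/def2-SVP in the gas phase came out 6.1 kcal/mol too high.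

The climb can be split by partner. The 6.2 kcal/mol of electronic energy to distort partner A, the 20.1 kcal/mol of electronic energy to distort partner B and the electronic interaction energy of -1.2 kcal/mol between them add up to the barrier of 25.1 kcal/mol in electronic energy above the separated molecules at B3LYP-D3(BJ)/def2-SVP in the gas phase. The electronic distortion energy of partner B at B3LYP-D3(BJ)/def2-SVP in the gas phase, 20.1 kcal/mol, is larger than that of partner A, 6.2 kcal/mol.

Then the orbitals of the separated partners. Partner A has the HOMO of partner A at -11.6 eV at B3LYP-D3(BJ)/def2-SVP and the LUMO of partner A at 1.9 eV at B3LYP-D3(BJ)/def2-SVP. Partner B has the HOMO of partner B at -6.7 eV at B3LYP-D3(BJ)/def2-SVP and the LUMO of partner B at -1.1 eV at B3LYP-D3(BJ)/def2-SVP. The gap from the HOMO of partner A to the LUMO of partner B at B3LYP-D3(BJ)/def2-SVP, 10.5 eV, is larger than the gap from the HOMO of partner B to the LUMO of partner A at B3LYP-D3(BJ)/def2-SVP, 8.6 eV.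

Now the geometry of the saddle point, one bond at a time, starting with the new bond at C9. The optimised structure has C9-Hb at 1.71 Å at the transition state. The forecast of 1.55 Å for C9-Hb came out 0.16 Å too short. The path then ends with C9-Hb at 1.10 Å at the product end of the path. Turn to the new bond at nitrogen, where the saddle point has N2-Ha at 1.52 Å at the transition state. For this distance, the forecast of 1.35 Å for N2-Ha came out 0.17 Å too short. The path closes with N2-Ha at 1.01 Å at the product end of the path. For the bond that breaks, the path opens with Ha-Hb at 0.77 Å at the reactant end of the path and the saddle point has Ha-Hb at 0.90 Å at the transition state.

Next the electrons. Charges are IAO charges and bond orders are Wiberg bond orders in the IAO basis, at B3LYP-D3(BJ)/def2-SVP. Partner A has given up 0.04 e of charge at the transition state, and partner B has taken up 0.04 e of charge at the transition state. The saddle point comes with C9-Hb with a bond order of 0.26 at the transition state, N2-Ha with a bond order of 0.30 and Ha-Hb with a bond order of 0.59. Along the chain of partner B there stand N2-C7 with a bond order of 1.64, C1-C7 with a bond order of 1.26 and C1-C9 with a bond order of 1.52. The bond order of C9-Hb at the transition state, 0.26, and that of N2-Ha, 0.30, are about the same. Along the path N2-Ha and C9-Hb change together.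

In terms of progress, C9-Hb has made 27% of its change in bond order at the transition state, and N2-Ha has made 32% of its change in bond order. Ha-Hb has made 40% of its change in bond order. The three forming and breaking bonds have made 33% of their change in bond order on average. On where the saddle point sits along the path, the blind forecast that the transition state would be central does not hold: this is an early transition state.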